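The bonds to be made and broken in `C[C:4](CC(F)(F)F)([CH3:6])[N+:1](=[O:7])[O-:2]>>C[C:4](CC(F)(F)F)=[CH2:6].[N:1](=[O:7])[OH:2]` are H6-O2, which forms, and H6-C6 and C4-N1, which break. The step drawn here, read from left to right, is a five-centre loss of nitrous acid from a nitroalkane. The reactant `C[C:4]([CH3:6])(CC(F)(F)F)[N+:1](=[O:7])[O-:2]` is a saturated nitroalkane in which C4 bears no hydrogen. Its four substituents are N1, the methyl carbon C6, a second methyl group and a methylene group that leads on to a trifluoromethyl group. C6 carries three hydrogens, and H6 is the one that changes partner. N1 has a formal positive charge; it holds O7 by a double bond and O2 by a single bond, and O2 has a formal negative charge. C6 and O2, the two atoms between which H6 passes, are linked through C4 and N1. In the alkene `[CH2:6]=[C:4](C)CC(F)(F)F`, C6-C4 rises to a double bond, with C6 now a methylene end. In the nitrous acid `[O:7]=[N:1][OH:2]`, O2 bears the former H6, and neither N1 nor O2 has a formal charge. The geometries come from B3LYP-D3(BJ)/def2-SVP; the barriers, electronic energies in the gas phase, count from the reactant at its lowest located minimum. Between B3LYP-D3(BJ)/def2-SVP and B3LYP-D3(BJ)/def2-TZVP this step's barrier moves by -2.4 kcal/mol: from 42.5 kcal/mol to 40.1 kcal/mol. The median move among 94 steps of its class computed alike is -1.6 kcal/mol; between -2.5 kcal/mol and -0.7 kcal/mol fall eight of ten moves: this step lies inside that span. The class's median added to the barrier at B3LYP-D3(BJ)/def2-SVP estimates the barrier at B3LYP-D3(BJ)/def2-TZVP for a next step computed alike, 0.9 kcal/mol being the allowance: eight of ten or more of the steps counted came within the allowance. With nothing added this step's barriers at B3LYP-D3(BJ)/def2-SVP and at B3LYP-D3(BJ)/def2-TZVP lie 2.4 kcal/mol apart; the class's median added gives a sum of 40.9 kcal/mol, 0.8 kcal/mol away: within the allowance. This step does not belong to the 94 steps counted.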